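How high is the barrier in `CCOC(=O)[C:1]1=[CH:6][CH2:7][N:3]=[N:5][C@H:4]1C>>CCOC(=O)/[C:1]([CH:6]=[CH2:7])=[CH:4]\C.[N:3]#[N:5]`, and what does its transition state look like?

The forecaster reasoned from the structures alone that this ring should be fragile, with two carbon-nitrogen bonds ready to let dinitrogen go. The step drawn here, read from left to right, is a retro-Diels-Alder loss of dinitrogen from a 3,6-dihydropyridazine to a diene.

Let us read the drawing slowly, since the drawing is all the forecaster had. The ring has six atoms. Count around it: C1, C6, C7, N3, N5, C4, and back to C1. C1 and C6 share its carbon-carbon double bond, N3 and N5 share its nitrogen-nitrogen double bond, and the two saturated carbons C7 and C4 link those pairs. C4 carries a methyl group, C1 carries the ester group, and C7 is a methylene end. C7-N3 and C4-N5 break, two bonds in all. On the product side, C7-C6 and C1-C4 are drawn double, C6-C1 is drawn single, and N5-N3 is drawn triple in dinitrogen.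

Now follow the forecaster's reasoning one step at a time. The forecaster reasoned that the nitrogen triple bond would grow while the two carbon-nitrogen bonds weaken. It concluded that the step should be strongly downhill. The forecaster guessed a barrier from that picture of a fragile ring. The forecaster reasoned that the secondary carbon C4 would tolerate partial positive or radical character better than the primary carbon C7. It expected C4-N5 to stretch further than C7-N3 at the transition state for that reason. It guessed a length for each of the two bonds, with C4-N5 the longer one. The forecaster argued that so strongly downhill a step should have an early transition state. It pictured the nitrogen-nitrogen bond as only partly shortened toward a triple bond at that point.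

Now we can take the calculation item by item, each number with its verdict right behind it. The level is ωB97M-V/def2-TZVP//B3LYP-D3(BJ)/def2-SVP in the gas phase and the energies are given in free energy (harmonic, 1 atm), unless something else is named; a barrier is counted from the reactant at its lowest located minimum.

Across the whole step the calculation gives a -47.4 kcal/mol reaction energy in free energy (harmonic, 1 atm) between the separate, relaxed molecules of the two sides at ωB97M-V/def2-TZVP//B3LYP-D3(BJ)/def2-SVP in the gas phase. For the climb itself, the computed figure is a 10.6 kcal/mol barrier in free energy (harmonic, 1 atm) above the reactant at its lowest located minimum at ωB97M-V/def2-TZVP//B3LYP-D3(BJ)/def2-SVP in the gas phase. The blind forecast of 26.0 kcal/mol for the barrier in free energy (harmonic, 1 atm) above the reactant at its lowest located minimum at ωB97M-V/def2-TZVP//B3LYP-D3(BJ)/def2-SVP in the gas phase lies 15.4 kcal/mol over the calculated value.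

What does the path look like between its two ends? The path has a single stage, and its saddle point carries a single imaginary frequency of 510i cm-1.

Take the breaking bonds one at a time, the methylene end to start with. The optimised path has C7-N3 measuring 1.51 Å at the reactant end of the path, then C7-N3 measuring 1.86 Å at the transition state. The forecast of 2.12 Å for C7-N3 is 0.26 Å longer than the calculated value.

At the carbon with the methyl group, the computed path has C4-N5 measuring 1.53 Å at the reactant end of the path, then C4-N5 measuring 1.79 Å at the transition state. The forecast of 2.25 Å for C4-N5 is 0.46 Å longer than the calculated value.

Side by side, C7-N3 at the transition state, 1.86 Å, is longer than C4-N5, 1.79 Å. The forecaster's guess that C4-N5 would stretch further than C7-N3 does not hold. Of the stretching of the two breaking bonds in the imaginary mode, C7-N3 makes up 59%.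

How far have the bonds come at the saddle point? Bond orders are Wiberg bond orders in the IAO basis and charges are IAO charges, at B3LYP-D3(BJ)/def2-SVP. The bond order of C7-N3 at the transition state, 0.57, and that of C4-N5, 0.60, are about the same. The carbon framework shows a C7-C6 bond order of 1.31 at the transition state, a C1-C4 bond order of 1.20 and a C6-C1 bond order of 1.50. The nitrogen pair has an N5-N3 bond order of 2.35. C7-N3 has covered 40% of the way to its product bond order, and C4-N5 has covered 35% of the way to its product bond order. On average the two breaking bonds stand at 37% of their change in bond order.

On the look of the saddle point as a whole, the blind forecast that the transition state would be early holds: this is an early transition state.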